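In the reaction `COC(OC)/[C:6](C)=[S+:3]/[O-:9].FC(F)(F)[C:8]#[CH:7]>>COC(OC)[C@:6]1(C)[S:3][O:9][C:8](C(F)(F)F)=[CH:7]1`, C6 of the sulfine carries a methyl group and a dimethoxymethyl group, whose carbon holds two methoxy groups and one hydrogen; of the two alkyne carbons, C8 carries a trifluoromethyl group and C7 carries one hydrogen. As drawn, from left to right, this step is a 1,3-dipolar cycloaddition of a sulfine (a thiocarbonyl oxide) to an alkyne.

The sulfine offers a chain of three reacting atoms, C6, S3 and O9, with S3 in the middle. C6 and S3 are joined by a double bond as drawn, S3 bears a formal positive charge, and the terminal atom O9 bears a formal negative charge. The partner is a terminal alkyne, with a triple bond between C7 and C8.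

Two bonds form, C6-C7 and O9-C8, and they link the two ends of the sulfine chain to the two alkyne carbons. The pairing can be read directly from the labels: C6 joins the alkyne carbon that bears hydrogen, and O9 joins the alkyne carbon that bears the trifluoromethyl group. C6-S3 drops to a single bond. C7-C8 is drawn as a triple bond on the left of the arrow and as a double bond on the right. S3-O9 is drawn with the same single line on both sides, and the formal charges on S3 and O9 are absent on the right. At the saddle point the reacting atoms C6, S3, O9, C8 and C7 form a ring of five atoms.

New in the uncharged product is a ring of five atoms as drawn, with sulfur and oxygen adjacent and one carbon-carbon double bond. C6 is now a stereocentre with four different neighbours, and one configuration is drawn for it.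

Counted from the separated molecules; in this class two molecules meet at the saddle point; all at B3LYP-D3(BJ)/def2-SVP in the gas phase, the geometries and harmonic frequencies too. Added here is the change in zero-point energy, the energy that a molecule's vibrations keep even at absolute zero. This reaction's barrier: 10.5 kcal/mol in electronic energy, 11.3 kcal/mol with zero-point energy; the correction is +0.8 kcal/mol. 615 reactions counted for the class: a median correction of +1.0 kcal/mol, four in five between +0.7 kcal/mol and +1.3 kcal/mol. A margin of 0.3 kcal/mol around the electronic barrier plus 1.0 kcal/mol took in at least four in five of these reactions: keep it for a further reaction. For this reaction the sum is 11.5 kcal/mol, the computed barrier 11.3 kcal/mol: a gap of 0.2 kcal/mol, inside the margin. The def2-SVP basis is too small for the bonds of oxidised sulfur. On the same geometries the more reliable ωB97M-V/def2-TZVP gives this step an electronic barrier of 20.5 kcal/mol.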